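For the reaction `COc1ccc([C:8]2=[CH:3][CH2:7][O:6][S@:2](=O)[CH2:9]2)cc1>>COc1ccc([C:8]([CH:3]=[CH2:7])=[CH2:9])cc1.O=[S:2]=[O:6]`, which bonds change between which atoms, and what barrier does the calculation give for this step?

The para-methoxyphenyl group sits on C8, one end of the ring's carbon-carbon double bond C8-C3. C3, the other end of that double bond, bears one hydrogen. Two methylene carbons stand next to this pair: C9 joins C8 to S2, and C7 joins C3 to O6. S2 bears an exocyclic oxygen as well as O6 and C9, and it is a stereocentre as drawn. The step drawn here, read from left to right, is a retro-hetero-Diels-Alder loss of sulfur dioxide from a sultine to a diene.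

The reactant's six-membered ring runs C8, C3, C7, O6, S2, C9 and contains four carbons, one sulfur and one oxygen. The methoxy group stands para to C8 on the benzene ring, and no bond of that aryl unit is among the changes.

Two bonds break: C9-S2 and C7-O6. They are the two links between the sulfur-oxygen unit and the carbon chain. The other four changes lie between atoms that are already bonded. C9-C8 rises to a double bond, C3-C7 rises to a double bond, and C8-C3 drops to a single bond. On the sulfur side, O6-S2 rises to a double bond. The carbon chain is now open, with methylene ends at C9 and C7, the aryl group on C8 and one hydrogen on C3, while S2 bears two oxygens and no carbon. At the saddle point the reacting atoms form a ring of six atoms, and its shape is endo.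

Both barriers are electronic energies in the gas phase, counted from the reactant at its lowest located minimum, on geometries from B3LYP-D3(BJ)/def2-SVP. -5.0 kcal/mol: by so much this step's barrier moves from B3LYP-D3(BJ)/def2-SVP, 18.4 kcal/mol, to B3LYP-D3(BJ)/def2-TZVP, 13.4 kcal/mol. Over 78 steps of the class, computed alike, that change has a median of -4.6 kcal/mol; its middle eight tenths run from -5.3 kcal/mol to -3.2 kcal/mol: this step lies inside that span. Add the class's median to a barrier at B3LYP-D3(BJ)/def2-SVP: in eight of ten or more of these steps the sum lay within 1.4 kcal/mol of the barrier at B3LYP-D3(BJ)/def2-TZVP; on a next step of the class allow for as much. Held against this step: the sum, 13.8 kcal/mol, lies 0.4 kcal/mol from the barrier at B3LYP-D3(BJ)/def2-TZVP, 13.4 kcal/mol: inside the allowance.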